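The question: for the step `Br[C:7]([CH:6]=[CH2:1])=[CH2:3].Fc1cc(F)cc(C[CH:5]=[O:2])c1>>Fc1cc(F)cc(C[C@@H:5]2[CH2:1][CH:6]=[C:7](Br)[CH2:3][O:2]2)c1`, how high is the barrier at each level of theory on the optimised structures of this step, and how far does each value stand from the value at the level of those structures?

Two bonds form, C1-C5 and C3-O2, and no bond breaks in the drawing. C1 and C3 are the methylene ends of the bromine-bearing diene; C5 and O2 are the carbon and the oxygen of the aldehyde. C1-C6, C7-C3 and C5-O2 each drop to a single bond, and C6-C7 rises to a double bond. Bromine stays on C7, and the methylene link to the difluorinated benzene ring stays on C5. The product ring as drawn holds six atoms: O2, C3, C7, C6, C1 and C5.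

The step drawn here, read from left to right, is a hetero-Diels-Alder reaction of a diene with a heterodienophile.

At the saddle point the reacting atoms form a ring of six atoms, and the shape is exo. The saddle point and the minima on both sides were optimised at B3LYP-D3(BJ)/def2-SVP, and each other level enters as a single point on those structures. Three things are open. What barrier does each level give? What reaction energy does each level give? How far does each barrier stand from the one at the level of the structures?

Unless the sentence names something else, read every energy as electronic energy at B3LYP-D3(BJ)/def2-SVP in the gas phase and every barrier as measured from the separated molecules.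

The calculation starts from a barrier of 19.3 kcal/mol at B3LYP-D3(BJ)/def2-SVP in the gas phase, in electronic energy, above the separated molecules. The first single point on the same saddle point and minima yields a barrier of 26.8 kcal/mol at B3LYP/6-31G(d)//B3LYP-D3(BJ)/def2-SVP in the gas phase, in electronic energy, above the separated molecules. The next one brings a barrier of 20.3 kcal/mol at PBE0-D3(BJ)/def2-TZVP//B3LYP-D3(BJ)/def2-SVP in the gas phase, in electronic energy, above the separated molecules. A third stands at a barrier of 25.6 kcal/mol at M06-2X/def2-TZVP//B3LYP-D3(BJ)/def2-SVP in the gas phase, in electronic energy, above the separated molecules. The fourth comes to a barrier of 25.4 kcal/mol at ωB97M-V/def2-TZVP//B3LYP-D3(BJ)/def2-SVP in the gas phase, in electronic energy, above the separated molecules. The series closes with a barrier of 22.7 kcal/mol at ωB97X-D/def2-SVP//B3LYP-D3(BJ)/def2-SVP in the gas phase, in electronic energy, above the separated molecules.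

Now the reaction energies, in the same order of levels. The optimised minima carry a -30.1 kcal/mol reaction energy at B3LYP-D3(BJ)/def2-SVP in the gas phase, in electronic energy, between the separate, relaxed molecules of the two sides. The first single points on them yield a -23.6 kcal/mol reaction energy at B3LYP/6-31G(d)//B3LYP-D3(BJ)/def2-SVP in the gas phase, in electronic energy, between the separate, relaxed molecules of the two sides. Next stands a -33.3 kcal/mol reaction energy at PBE0-D3(BJ)/def2-TZVP//B3LYP-D3(BJ)/def2-SVP in the gas phase, in electronic energy, between the separate, relaxed molecules of the two sides. After it comes a -30.5 kcal/mol reaction energy at M06-2X/def2-TZVP//B3LYP-D3(BJ)/def2-SVP in the gas phase, in electronic energy, between the separate, relaxed molecules of the two sides. The fourth entry is a -30.2 kcal/mol reaction energy at ωB97M-V/def2-TZVP//B3LYP-D3(BJ)/def2-SVP in the gas phase, in electronic energy, between the separate, relaxed molecules of the two sides. The series ends with a -35.8 kcal/mol reaction energy at ωB97X-D/def2-SVP//B3LYP-D3(BJ)/def2-SVP in the gas phase, in electronic energy, between the separate, relaxed molecules of the two sides.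

That leaves the shifts of the barrier against the level of the structures, taken in the same order.

For the first single point, in electronic energy in the gas phase, the change from B3LYP-D3(BJ)/def2-SVP to B3LYP/6-31G(d)//B3LYP-D3(BJ)/def2-SVP raises the barrier, counted from the separated molecules, by 7.5 kcal/mol. For the second, in electronic energy in the gas phase, the change from B3LYP-D3(BJ)/def2-SVP to PBE0-D3(BJ)/def2-TZVP//B3LYP-D3(BJ)/def2-SVP moves the barrier, counted from the separated molecules, by 1.0 kcal/mol: the two values count as about the same. For the third, in electronic energy in the gas phase, the change from B3LYP-D3(BJ)/def2-SVP to M06-2X/def2-TZVP//B3LYP-D3(BJ)/def2-SVP raises the barrier, counted from the separated molecules, by 6.3 kcal/mol. For the fourth, in electronic energy in the gas phase, the change from B3LYP-D3(BJ)/def2-SVP to ωB97M-V/def2-TZVP//B3LYP-D3(BJ)/def2-SVP raises the barrier, counted from the separated molecules, by 6.1 kcal/mol. For the fifth, in electronic energy in the gas phase, the change from B3LYP-D3(BJ)/def2-SVP to ωB97X-D/def2-SVP//B3LYP-D3(BJ)/def2-SVP raises the barrier, counted from the separated molecules, by 3.4 kcal/mol.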